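Bonds to make and break, straight from the drawing `CO[C:6]([O:7][C@H:4](c1cc(F)cc(F)c1)[CH:3]=[CH2:1])=[CH2:9]>>CO[C:6](=[O:7])[CH2:9][CH2:1]/[CH:3]=[CH:4]\c1cc(F)cc(F)c1`: C9-C1 forms and O7-C4 breaks. Around those two, the drawn structures rearrange the rest: C6-O7 rises to a double bond, C9-C6 drops to a single bond, C4-C3 rises to a double bond and C3-C1 drops to a single bond. The methoxy group stays on C6, which ends up in an ester group, and the difluorophenyl ring stays on C4. As drawn, from left to right, this step is a Claisen-type [3,3]-sigmatropic rearrangement of an allyl vinyl or allyl aryl ether, sulfide or amine. C9, C6, O7, C4, C3 and C1 are the reacting atoms; at the saddle point they form a ring of six atoms, in a chair shape.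

What do I write down when someone asks for the barrier of this step? How high is this one saddle point above the reactant, and how far does that height move from one kind of energy to the next? And where does the step end?

Convention for these notes: what follows is electronic energy at ωB97M-V/def2-TZVP on geometries from B3LYP-D3(BJ)/def2-SVP in the gas phase wherever nothing else is named, with each barrier counted from the reactant at its lowest located minimum. The saddle point carries a 26.7 kcal/mol barrier in electronic energy above the reactant at its lowest located minimum at ωB97M-V/def2-TZVP//B3LYP-D3(BJ)/def2-SVP in the gas phase. Zero-point energy is the next term to bring in. With it, the same saddle point carries a 25.6 kcal/mol barrier in electronic energy with zero-point energy above the reactant at its lowest located minimum at ωB97M-V/def2-TZVP//B3LYP-D3(BJ)/def2-SVP in the gas phase. As a shift, going from electronic energy to electronic energy with zero-point energy at B3LYP-D3(BJ)/def2-SVP in the gas phase lowers the barrier, counted from the reactant at its lowest located minimum, by 1.1 kcal/mol.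

The enthalpy of activation is the difference in enthalpy between the saddle point and the reactant: electronic energy plus zero-point energy plus the thermal energy of the molecule and the pressure-volume term. For this saddle point I note a 25.3 kcal/mol barrier in enthalpy above the reactant at its lowest located minimum at ωB97M-V/def2-TZVP//B3LYP-D3(BJ)/def2-SVP in the gas phase. As a shift, going from electronic energy to enthalpy at B3LYP-D3(BJ)/def2-SVP in the gas phase lowers the barrier, counted from the reactant at its lowest located minimum, by 1.4 kcal/mol.

Free energy comes next, with the vibrations taken as harmonic. Here the saddle point carries a 26.9 kcal/mol barrier in free energy (harmonic, 1 atm) above the reactant at its lowest located minimum at ωB97M-V/def2-TZVP//B3LYP-D3(BJ)/def2-SVP in the gas phase. Going from electronic energy to free energy (harmonic, 1 atm) at B3LYP-D3(BJ)/def2-SVP in the gas phase moves the barrier, counted from the reactant at its lowest located minimum, by 0.2 kcal/mol, which counts as about the same. The low modes are the next thing to change. Treated after Grimme, they give a 26.2 kcal/mol barrier in free energy (low modes after Grimme, 1 atm) above the reactant at its lowest located minimum at ωB97M-V/def2-TZVP//B3LYP-D3(BJ)/def2-SVP in the gas phase. Going from electronic energy to free energy (low modes after Grimme, 1 atm) at B3LYP-D3(BJ)/def2-SVP in the gas phase moves the barrier, counted from the reactant at its lowest located minimum, by 0.5 kcal/mol, which counts as about the same.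

Last comes the standard state. Harmonic free energy at the other standard state gives a 26.9 kcal/mol barrier in free energy (harmonic, 1 M) above the reactant at its lowest located minimum at ωB97M-V/def2-TZVP//B3LYP-D3(BJ)/def2-SVP in the gas phase. With the low modes after Grimme, that standard state gives a 26.2 kcal/mol barrier in free energy (low modes after Grimme, 1 M) above the reactant at its lowest located minimum at ωB97M-V/def2-TZVP//B3LYP-D3(BJ)/def2-SVP in the gas phase.

Now the end of the path. The step has a reaction energy of -45.7 kcal/mol in electronic energy between the minima at the two ends of the path at ωB97M-V/def2-TZVP//B3LYP-D3(BJ)/def2-SVP in the gas phase. It also shows a reaction energy of -45.8 kcal/mol in electronic energy between the minima at the two ends of the path at B3LYP-D3(BJ)/def2-SVP in the gas phase.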